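`C/[N+:1]([CH2-:7])=[CH:3]/[C:5](C)=O.OC[C:8]#[CH:6]`

Notes to self, groups at the reacting atoms first: an acetyl group on C3, two hydrogens on C7, a hydroxymethyl group on C8 and one hydrogen on C6, as drawn in `C/[N+:1]([CH2-:7])=[CH:3]/[C:5](C)=O.OC[C:8]#[CH:6]>>C[N:1]1[CH2:7][CH:6]=[C:8](CO)[C@@H:3]1[C:5](C)=O`. As drawn, from left to right, this step is a 1,3-dipolar cycloaddition of an azomethine ylide to an alkyne.

On the left, the ylide is built around N1, which carries a methyl group and the formal positive charge. N1 is double-bonded to C3 and single-bonded to C7, and C7 is a methylene end with the formal negative charge. C3 has one hydrogen and is bonded to C5, the carbonyl carbon of the acetyl group. The alkyne is a terminal one, with the triple bond between C6 and C8.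

On the right stands one neutral molecule with a five-membered ring, running N1, C7, C6, C8, C3. The new bonds are C3-C8 and C7-C6, and no bond breaks as drawn. C8-C6, a triple bond on the left, is a double bond in the ring. The carbon-nitrogen double bond at C3 is a single bond in the product, and the formal charges are gone. C3, with its four different neighbours, is a stereocentre in the drawn product.

The geometries come from B3LYP-D3(BJ)/def2-SVP and stay the same at both levels; the energies are electronic, in the gas phase; by reaction energy is meant the difference between the separate, relaxed molecules of the two sides. At B3LYP-D3(BJ)/def2-SVP this step's reaction energy is -74.8 kcal/mol; at ωB97M-V/def2-TZVP it is -75.7 kcal/mol; that is a shift of -0.9 kcal/mol. Over 482 counted steps of this class, the shift has a median of -3.8 kcal/mol, eight of ten from -5.5 kcal/mol to -1.4 kcal/mol; among those counted, this step lies over that span. For a further step in this class, its reaction energy at B3LYP-D3(BJ)/def2-SVP less 3.8 kcal/mol stands for the one at ωB97M-V/def2-TZVP, usually to within 2.4 kcal/mol, as far as that span reaches from the median; that margin is on the change of level alone. For this step the rule yields -74.8 kcal/mol less 3.8 kcal/mol, that is -78.6 kcal/mol, where ωB97M-V/def2-TZVP gives -75.7 kcal/mol; the difference, 2.9 kcal/mol, is outside the margin.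

How often such an estimate holds was counted on some computed cases of the class; for further cases it may hold less often.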